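`COCC[C:5]1(CCOC)[N:4]=[N:8][CH2:2][S:7]1`

Reading the drawing: two methoxyethyl chains sit on C5, and C2 is a plain methylene carrying two hydrogens. Each chain has two methylene carbons between C5 and its ether oxygen, and C5 carries no hydrogen on either side. The left side is one molecule, `COCC[C:5]1(CCOC)[N:4]=[N:8][CH2:2][S:7]1`, a five-membered ring holding one sulfur and two nitrogens. The full step as drawn: `COCC[C:5]1(CCOC)[N:4]=[N:8][CH2:2][S:7]1>>COCC[C-:5](CCOC)[S+:7]=[CH2:2].[N:4]#[N:8]`.

As drawn, from left to right, this step is a loss of dinitrogen from a 2,5-dihydro-1,3,4-thiadiazole to a reactive thiocarbonyl ylide, which goes on to a thiirane in the Barton-Kellogg olefination.

In the ring, S7 links C5 and C2, and N4 and N8 are joined by a double bond and bridge the same two carbons from the other side, N4 on C5 and N8 on C2. The right side holds two molecules: `COCC[C-:5](CCOC)[S+:7]=[CH2:2]`, an open chain in which C5 and C2 are joined through S7 alone, and `[N:4]#[N:8]`, the dinitrogen made of N4 and N8, each nitrogen now bonded to the other alone. Two bonds break: C2-N8 and N4-C5. No pair of atoms that stands apart on the left is bonded on the right. C2-S7 rises to a double bond, so C2 ends as a terminal methylene on sulfur. N4-N8 rises to a triple bond. The left side is drawn uncharged; the right side has formal charges in the open chain, minus on C5 and plus on S7, which leaves that molecule neutral overall.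

Both reaction energies are differences between the separate, relaxed molecules of the two sides, product side less reactant side; energies, geometries and harmonic frequencies alike come from B3LYP-D3(BJ)/def2-SVP, gas phase; the class is one in which one molecule becomes two; 298.15 K, every species an ideal gas at 1 atm; the entropy term means minus the temperature times the entropy of the product side less that of the reactant side, so lost entropy shows as a plus. This step's reaction energy: 12.8 kcal/mol in electronic energy, -3.0 kcal/mol in free energy; the correction is -15.8 kcal/mol. -12.6 kcal/mol is the entropy term by itself: splitting one molecule into two trades vibration for translation and rotation; zero-point energy and thermal enthalpy make up the other -3.2 kcal/mol of the correction. Taking every class together, over 8,900 computed steps in which one molecule becomes two, none larger than 27 non-hydrogen atoms, the median of the corrections is -15.2 kcal/mol and four in five fall between -17.1 kcal/mol and -13.4 kcal/mol; a step of an unknown class can go by the rule by the count of molecules: take 15.2 kcal/mol off its electronic reaction energy, with a margin of 1.9 kcal/mol. That margin comes from the steps counted, most of which lose a small molecule, and does not hold for every class: many steps that split a molecule take off about 18 kcal/mol. Counting this class alone, 36 steps give a median correction of -15.4 kcal/mol, four in five between -16.4 kcal/mol and -14.7 kcal/mol; this step lies inside that range. Knowing the class sharpens the estimate: take 15.4 kcal/mol off the electronic reaction energy of a further step to reach the one in free energy, margin 1.0 kcal/mol (how far that range reaches from its median: at least four in five of the counted steps stay within that margin); such a margin covers the correction alone and says nothing of how accurate either reaction energy is. On this step the rule by the count of molecules gives -2.4 kcal/mol against -3.0 kcal/mol computed: 0.6 kcal/mol apart, inside the count's margin of 1.9 kcal/mol. The class's rule on this step: 12.8 kcal/mol less 15.4 kcal/mol gives -2.6 kcal/mol, which lies 0.4 kcal/mol from the computed -3.0 kcal/mol, inside the class's margin of 1.0 kcal/mol; the nearer estimate is the class's. With the geometries unchanged, a better level, ωB97M-V/def2-TZVP, gives this step an electronic reaction energy of +6.9 kcal/mol.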